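Notes to self on the ring opening of `O[N:6]1C[CH:4]1[NH2:7]` to `O[NH:6]C[C-:4]=[NH2+:7]`. Start with what the drawing shows. The reactant is a three-membered ring made of one nitrogen and two carbons. The ring nitrogen N6 bears a hydroxyl group. The ring carbon C4 bears the amino nitrogen N7 and the hydrogen H4. The other ring carbon is a methylene and keeps both of its neighbours. In the product the chain is open, C4 is drawn with a negative charge, N7 with a positive one, and the former H4 sits on N6.

The bookkeeping: C4-N6 breaks, C4-H4 breaks, N6-H4 forms. C4-N7 is drawn single in the reactant and rises to a double bond in the product. H4, C4 and N6 make up the ring of three atoms at the transition state, and C4-N7 lies outside it.

What would one expect from the drawings alone? The forecaster reasoned that the amino group on C4 would take up the positive character growing at C4 as the ring bond stretches. It reasoned that N6 would carry the matching negative character, helped by its hydroxyl group. The ring opening was therefore expected to run ahead of the hydrogen shift. The freed N6 should then reach for H4 while the bond from C4 to H4 would still be largely intact, so the forecaster expected N6-H4 to change before C4-H4. The forecaster pictured a path in two stages around one barrier, with the cleavage of the ring bond expected in the opening stage and the hydrogen transfer expected in the closing one. The forecaster judged the product to be high in energy, so it thought the transition state would be late. The forecaster argued that two bonds must be given up for a poorly stabilised product, and it guessed a barrier to suit.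

Now along the path. Two conventions are needed. On energies, barriers are counted from the minimum at the reactant end of the path; unless something else is named they are given in electronic energy, in the gas phase, at B3LYP-D3(BJ)/def2-SVP. On bonding, the bond orders are of Wiberg's kind, in the IAO basis.

The place to look on the climb is the triangle H4, C4, N6, with an eye on where H4 stands relative to its two possible partners. 25% into the stretch of the path in which the bonds change, the electronic energy at B3LYP-D3(BJ)/def2-SVP in the gas phase stands at 27.7 kcal/mol above the minimum at the reactant end of the path; N6-H4 is 1.95 Å long (bond order 0.02), C4-H4 is 1.10 Å long (0.91), C4-N6 is 1.93 Å long (0.68).

Next question: how high is the top? At the level of the path itself the calculation gives a barrier in electronic energy above the minimum at the reactant end of the path at B3LYP-D3(BJ)/def2-SVP in the gas phase that comes to 48.5 kcal/mol. A single-point check on the same geometry yields a barrier in electronic energy above the minimum at the reactant end of the path at ωB97M-V/def2-TZVP//B3LYP-D3(BJ)/def2-SVP in the gas phase that comes to 52.0 kcal/mol. Set against this height, the blind forecast of 52.0 kcal/mol for the barrier in electronic energy above the minimum at the reactant end of the path at B3LYP-D3(BJ)/def2-SVP in the gas phase was 3.5 kcal/mol too high.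

Where does the top lie among the bond changes? The transition state comes at 46% of the stretch of the path in which the bonds change. On position, the blind forecast that the transition state would be late does not hold: judged by how far the bond changes have come, the transition state is central.

What about the sequence of the two bonds to H4? N6-H4 is half changed at 48% of the stretch of the path in which the bonds change, and C4-H4 is half changed at 47% of that stretch. The blind forecast that N6-H4 would change before C4-H4 along the path stays open: the calculation does not settle it.

As for the profile as a whole, the forecast that the path would run in two stages does not hold: the path has a single stage.

Finally the product end, where the thing to check is which atom owns H4 and how wide the gap between C4 and N6 is. 99% into the stretch of the path in which the bonds change, the electronic energy at B3LYP-D3(BJ)/def2-SVP in the gas phase stands at 26.4 kcal/mol above the minimum at the reactant end of the path; N6-H4 is 1.03 Å long (bond order 0.89), C4-H4 is 2.32 Å long (0.02), C4-N6 is 2.29 Å long (0.15).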